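`CC(=O)O[c:4]1nc[cH:8][n:9][n:5]1.COC(=O)C[C:1]#[CH:2]`

The groups at the reacting atoms can be read from the drawing: an acetyloxy group sits on C4 of the ring, a hydrogen on C8, a methylene group carrying the methyl ester on C1 of the alkyne, and a hydrogen on the terminal C2: `CC(=O)O[c:4]1nc[cH:8][n:9][n:5]1.COC(=O)C[C:1]#[CH:2]>>COC(=O)C[c:1]1[cH:8]cn[c:4](OC(C)=O)[cH:2]1.[N:9]#[N:5]`. As drawn, from left to right, this step is a Diels-Alder reaction of a triazine or pyridazine with an alkyne in which dinitrogen leaves in the same kinetic step. From the saddle point the path followed at this level leads down to the aromatic ring and dinitrogen and passes the bicyclic adduct's geometry without stopping at a minimum.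

One reactant, `CC(=O)O[c:4]1nc[cH:8][n:9][n:5]1`, is a six-membered ring of three nitrogen atoms and three carbon atoms. C4 stands between two ring nitrogens, N5 and an unlabelled one, and its acetyloxy group is joined to it through oxygen. C8 lies opposite C4 in the ring and is bonded to N9, and N9 is bonded to N5. The other reactant, `[CH:2]#[C:1]CC(=O)OC`, is the methyl ester of a terminal alkyne: one methylene group separates the ester carbonyl from C1, and C2 is the alkyne end. Two bonds form, C4-C2 and C8-C1, and two break, C4-N5 and N9-C8. N5 and N9 leave the ring bonded to each other, as dinitrogen, `N#N`. The four ring atoms left behind join C1 and C2 in a new six-membered ring, the pyridine `COC(=O)C[c:1]1[cH:8]cn[c:4](OC(C)=O)[cH:2]1`: C4 now bears the acetyloxy group and is bonded to C2, and C1 now bears the methylene ester and is bonded to C8.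

Electronic energies in the gas phase, barriers from the separated molecules; both levels on geometries from B3LYP-D3(BJ)/def2-SVP. -10.7 kcal/mol: by so much this step's barrier moves from B3LYP/def2-SVP, 28.5 kcal/mol, to B3LYP-D3(BJ)/def2-SVP, 17.8 kcal/mol. Computed alike, 296 steps of its class show a median move of -10.0 kcal/mol; the middle eight tenths reach from -11.9 kcal/mol to -8.5 kcal/mol: this step lies inside that span. With the median of the class added, the barrier at B3LYP/def2-SVP met the one at B3LYP-D3(BJ)/def2-SVP within 1.9 kcal/mol in eight of ten or more of the counted steps; the same sum and allowance serve for a next step computed alike. If nothing is added, this step's barrier at B3LYP/def2-SVP is 10.7 kcal/mol off the one at B3LYP-D3(BJ)/def2-SVP; the sum comes to 18.5 kcal/mol with the median, 0.7 kcal/mol away: within the allowance. None of the 296 steps counted is this step.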